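We begin with the step as drawn: `N#CC/[CH:3]=[CH:2]\[CH2:8][SiH3:4]>>N#CC[C@@H:3]([CH:2]=[CH2:8])[SiH3:4]`. On the left, the silyl group, Si4, sits on the methylene carbon C8. C8 is bonded to C2, and C2 is joined by a double bond to C3, which carries a cyanomethyl group and a hydrogen. On the right, Si4 sits on C3, which keeps the cyanomethyl group and the hydrogen, and C2 and C8 now make up a vinyl group on C3. The step drawn here, read from left to right, is a 1,3-silyl shift of an allylsilane.

Let us write down the changes. Si4-C3 forms and Si4-C8 breaks. C8-C2 rises to a double bond, and C2-C3 drops to a single bond. The silyl group has to travel between the two ends of a three-carbon chain. What does the structure look like when it is on its way? How long are the two bonds to silicon there?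

Our two reference distances are an Si4-C8 distance of 1.90 Å at the reactant end of the path and an Si4-C3 distance of 1.91 Å at the product end of the path. Now we go to the transition state, a structure with a single imaginary frequency of 396i cm-1. The optimised geometry has lengths of 2.36 Å for Si4-C3 and 2.38 Å for Si4-C8 at the transition state.

Next we ask how far each bond has come, and for that we need a measure: the charges are IAO charges and the bond orders are of Wiberg's kind, in the IAO basis, at B3LYP-D3(BJ)/def2-SVP. The calculation finds Si4-C3 with a bond order of 0.24 at the transition state and Si4-C8 with a bond order of 0.26. Si4-C3 has covered 25% of the way to its product bond order, and Si4-C8 has covered 74% of the way to its product bond order. Si4-C8 is further along than Si4-C3 at the transition state.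

And the carbon chain beneath the silicon? Here we read C8-C2 with a bond order of 1.31 at the transition state and C2-C3 with a bond order of 1.25.

Where does this structure lie between the two ends? The two forming and breaking bonds have made 49% of their change in bond order on average, and this is a central transition state. Along the path the bonds change in one stage.

How does charge move between silicon and the carbon it is reaching? We compare Si4 with a charge of 0.64 e at the reactant end of the path with Si4 with a charge of 0.74 e at the transition state. For the receiving carbon, we compare C3 with a charge of -0.15 e at the reactant end of the path with C3 with a charge of -0.29 e at the transition state.

Now for the height of the climb. Throughout, energies are given in electronic energy at ωB97M-V/def2-TZVP//B3LYP-D3(BJ)/def2-SVP in the gas phase and a barrier is counted from the minimum at the reactant end of the path, unless something else is named. The calculation gives a 49.1 kcal/mol barrier in electronic energy above the minimum at the reactant end of the path at ωB97M-V/def2-TZVP//B3LYP-D3(BJ)/def2-SVP in the gas phase.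

Where does the step end? The two ends of the path are separated by a reaction energy of 2.2 kcal/mol in electronic energy between the minima at the two ends of the path at ωB97M-V/def2-TZVP//B3LYP-D3(BJ)/def2-SVP in the gas phase.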